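Question: in `CC(=O)[N:3]=[S@:1](C(F)F)[CH2:8][C:9](C)=[CH2:4]>>CC(=O)[N:3]([CH2:4][C:9](C)=[CH2:8])[S:1]C(F)F`, the bond C4-N3 has to be made and the bond C8-S1 has to be broken; what does each structure carry at these atoms, and which other bonds change as drawn?

As drawn, from left to right, this step is a [2,3] rearrangement of an allyl sulfilimine to an N-allyl sulfenamide.

In the reactant, S1 is a stereocentre bound to three groups: N3 through a double bond, the carbon of a difluoromethyl group, and the methylene carbon C8. N3 bears an acetyl group through its carbonyl carbon. C8 is joined to C9, which carries a methyl group and a double bond to the terminal methylene carbon C4. C4-C9 drops to a single bond and C9-C8 rises to a double bond, with C8 now a terminal methylene carbon. The sulfur-nitrogen bond, double in the reactant, is single in the product. In that sulfenamide, N3 has three single bonds, to the acetyl carbon, S1 and C4, and S1 has two, to N3 and the difluoromethyl carbon, with no stereocentre drawn.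

No structure was relaxed in a solvent model: each such model acts on the gas-phase geometries as they are; one level serves throughout, B3LYP-D3(BJ)/def2-SVP, and the energies are electronic; each barrier stands above the reactant at its lowest located minimum. This step has a barrier of 13.6 kcal/mol in a conductor-like polarizable continuum model of acetonitrile and one of 12.7 kcal/mol in the SMD (solvation model based on density) continuum model of acetonitrile; that makes a shift of -0.9 kcal/mol. Taking the 70 counted steps of the class together, the shift of the barrier has -0.7 kcal/mol as its median and -0.8 kcal/mol to -0.4 kcal/mol as the span of eight in ten; this step, itself counted, lies below that span. As for a further step of this class, the barrier in the SMD model of acetonitrile is estimated as the one in the conductor-like model of acetonitrile less 0.7 kcal/mol, in most cases within 0.3 kcal/mol (so far does the span reach from its median); no error of a continuum model is in that margin, only the spread of the shift. With this step's own numbers the rule reads 13.6 kcal/mol less 0.7 kcal/mol, or 12.9 kcal/mol, while the SMD model of acetonitrile gives 12.7 kcal/mol, so that 0.2 kcal/mol lies between the two, inside the margin; without the 0.7 kcal/mol of the rule the gap is 0.9 kcal/mol; a step past the span's end nearer the median may still be inside the margin, which goes by the longer side.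

How often such an estimate holds was counted on some computed cases of the class; for further cases it may hold less often.

On the same geometries the more reliable ωB97M-V/def2-TZVP puts this step's gas-phase barrier 10.4 kcal/mol higher than B3LYP-D3(BJ)/def2-SVP does.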